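`CC(C)(C)[c:1]1[n:4][n:5][cH:7][n:2][n:8]1.CO[C:3]#[CH:11]>>CO[C:3]1=[CH:11][C@H:7]2[N:5]=[N:4][C@:1]1(C(C)(C)C)[N:8]=[N:2]2`

`Br[c:1]1[n:4][n:5][cH:7][n:2][n:8]1.CO[C:3]#[CH:11]>>CO[C:3]1=[CH:11][C@@H:7]2[N:5]=[N:4][C@@:1]1(Br)[N:8]=[N:2]2`

Read from left to right, both reactions drawn here are of one class: each is a Diels-Alder reaction of an azine with an alkyne.

In the tert-butyl member and the bromo member the alkyne is the same: C3 carries a methoxy group, C11 carries a hydrogen, and a triple bond joins the two carbons. The azine in each reaction is a six-membered ring of two carbon and four nitrogen atoms, running C1, N4, N5, C7, N2, N8 and back to C1, and C7 carries a hydrogen. In both reactions two new bonds form, C1-C3 and C7-C11, and no bond breaks. The alkyne adds across the two ring carbons, which stand opposite each other in the ring. C3-C11 drops to a double bond. C1-N4, C1-N8, N2-C7 and N5-C7 each drop to a single bond, while N4-N5 and N8-N2 each rise to a double bond. The one group that is changed sits on C1: a tert-butyl group in the tert-butyl member, a bromine atom in the bromo member. C1 is itself a reacting atom, the one that gains the bond to C3. Each product is a bicyclic compound with C1 and C7 as bridgeheads, joined by three two-atom bridges: N4-N5, N8-N2 and C3-C11.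

Both members' barriers are counted from the separated molecules; no lower barrier is named where the two lie within 1.0 kcal/mol; every barrier below is an electronic energy in the gas phase; each structure is the one optimised at B3LYP-D3(BJ)/def2-SVP, whatever the level of its energy.

At B3LYP-D3(BJ)/def2-SVP the calculation gives 14.7 kcal/mol for the tert-butyl member and 9.7 kcal/mol for the bromo member; the gap is 5.0 kcal/mol, and the lower barrier is the bromo member's.

The tert-butyl member's barrier stands at 18.4 kcal/mol and the bromo member's at 12.8 kcal/mol at B3LYP-D3(BJ)/def2-TZVP: the two lie 5.6 kcal/mol apart, and the bromo member has the lower barrier.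

Set against B3LYP-D3(BJ)/def2-SVP, B3LYP-D3(BJ)/def2-TZVP moves the tert-butyl member's barrier by +3.7 kcal/mol and the bromo member's by +3.1 kcal/mol; the gap between the two, counted as the bromo member's barrier less the tert-butyl member's, changes from -5.0 kcal/mol to -5.6 kcal/mol, by 0.6 kcal/mol.

For the 150 pairs counted in this class, which 119 reactions make up, the sizes of the moves have these medians: 2.8 kcal/mol for a barrier, 0.4 kcal/mol for a gap; for eight of ten gaps the move is 0.8 kcal/mol or less; taken over the 74 pairs whose gap is called at B3LYP-D3(BJ)/def2-SVP: the same order at B3LYP-D3(BJ)/def2-TZVP in 54, the other order in none, too close to call in 20; this pair is one of those counted.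

If a further pair of this class is in question, the gap at B3LYP-D3(BJ)/def2-TZVP is usually found within 0.8 kcal/mol of the gap at B3LYP-D3(BJ)/def2-SVP; the barriers themselves move at least twice as far: 2.8 kcal/mol in the median against 0.4 kcal/mol; these numbers leave aside how near either level comes to the truth.

This pair's gap moves by 0.6 kcal/mol, within the allowance of 0.8 kcal/mol; the pair's order holds: the bromo member has the lower barrier at B3LYP-D3(BJ)/def2-SVP and at B3LYP-D3(BJ)/def2-TZVP.

How often such an estimate holds was counted on some computed cases of the class; for further cases it may hold less often.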